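`CCC(=O)[N-:7][N+:2](C)=[CH2:9].FC(F)C[C:3]#[CH:8]`

The bonds to make are C9-C8 and N7-C3, and the whole change is drawn as `CCC(=O)[N-:7][N+:2](C)=[CH2:9].FC(F)C[C:3]#[CH:8]>>CCC(=O)[N:7]1[N:2](C)[CH2:9][CH:8]=[C:3]1CC(F)F`. The step drawn here, read from left to right, is a 1,3-dipolar cycloaddition of an azomethine imine to an alkyne.

Take the left side atom by atom. In `[CH2:9]=[N+:2](C)[N-:7]C(=O)CC` the chain runs from the methylene end C9 through N2, which bears a methyl group and the formal positive charge, to N7, which bears the formal negative charge and the propanoyl group. In `[CH:8]#[C:3]CC(F)F` the triple bond joins C8, the end carbon with its hydrogen, to C3, which bears the difluoroethyl chain. C9-N2 drops to a single bond, and C8-C3 goes from triple to double. No atom leaves. C9 joins C8 and N7 joins C3, so a ring closes through N7, N2, C9, C8 and C3, five atoms in the drawn product `CCC(=O)N1C(CC(F)F)=CCN1C`.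

The saddle point and the minima on both sides were optimised at B3LYP-D3(BJ)/def2-SVP, and each other level here is a single point on those geometries. How high is the barrier at the level of the geometry? How far does that number differ at the other levels? And what of the reaction energy?

What follows is electronic energy at B3LYP-D3(BJ)/def2-SVP in the gas phase, with each barrier counted from the separated molecules, wherever nothing else is named.

Take the single points one at a time. For the opening one, going from B3LYP-D3(BJ)/def2-SVP to B3LYP/6-31G(d)//B3LYP-D3(BJ)/def2-SVP, in electronic energy in the gas phase, raises the barrier, counted from the separated molecules, by 8.5 kcal/mol. With the same method as the geometry on a new basis set, going from B3LYP-D3(BJ)/def2-SVP to B3LYP-D3(BJ)/def2-TZVP//B3LYP-D3(BJ)/def2-SVP, in electronic energy in the gas phase, raises the barrier, counted from the separated molecules, by 4.6 kcal/mol. On that basis set with another method, going from B3LYP-D3(BJ)/def2-SVP to PBE0-D3(BJ)/def2-TZVP//B3LYP-D3(BJ)/def2-SVP, in electronic energy in the gas phase, raises the barrier, counted from the separated molecules, by 2.9 kcal/mol. For the final single point, going from B3LYP-D3(BJ)/def2-SVP to ωB97X-D/6-311+G(d,p)//B3LYP-D3(BJ)/def2-SVP, in electronic energy in the gas phase, raises the barrier, counted from the separated molecules, by 4.8 kcal/mol.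

Now the barriers themselves, in the same order of levels. Level after level on the same structures (the saddle point and the minima on both sides, from B3LYP-D3(BJ)/def2-SVP), the barrier in electronic energy above the separated molecules in the gas phase reads 2.6 kcal/mol at B3LYP-D3(BJ)/def2-SVP, 11.1 kcal/mol at B3LYP/6-31G(d), 7.2 kcal/mol at B3LYP-D3(BJ)/def2-TZVP, 5.5 kcal/mol at PBE0-D3(BJ)/def2-TZVP and 7.4 kcal/mol at ωB97X-D/6-311+G(d,p).

Now the reaction energies, from the separate molecules to the ring. The step starts from a reaction energy of -68.1 kcal/mol at B3LYP-D3(BJ)/def2-SVP in the gas phase, in electronic energy, between the separate, relaxed molecules of the two sides. Next stands a reaction energy of -59.1 kcal/mol at B3LYP/6-31G(d)//B3LYP-D3(BJ)/def2-SVP in the gas phase, in electronic energy, between the separate, relaxed molecules of the two sides. Then comes a reaction energy of -58.9 kcal/mol at B3LYP-D3(BJ)/def2-TZVP//B3LYP-D3(BJ)/def2-SVP in the gas phase, in electronic energy, between the separate, relaxed molecules of the two sides. The fourth entry is a reaction energy of -69.3 kcal/mol at PBE0-D3(BJ)/def2-TZVP//B3LYP-D3(BJ)/def2-SVP in the gas phase, in electronic energy, between the separate, relaxed molecules of the two sides. The closing entry is a reaction energy of -67.6 kcal/mol at ωB97X-D/6-311+G(d,p)//B3LYP-D3(BJ)/def2-SVP in the gas phase, in electronic energy, between the separate, relaxed molecules of the two sides.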